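`O=CN[CH2:6][C:5]#[N:3]`

Bonds to make and break: C6-N3 and C6-C5, in `O=CN[CH2:6][C:5]#[N:3]>>O=CN[CH2:6][N+:3]#[C-:5]`. The bonds that change in this step: a carbon-nitrogen bond forms and a carbon-carbon bond breaks; the members of its class, steps that start from one molecule, drawn from two public data sets and recomputed here, share this pattern. The sorting looks at the changing bonds and at which of them share an atom, at nothing beyond in the molecule; the members hold up to 10 non-hydrogen atoms.

Note to self, reading the reactant along its chain: it is a formamide whose nitrogen carries a cyanomethyl group. That gives a formyl carbon with its oxygen, the amide nitrogen with one hydrogen, then the methylene carbon C6, then the nitrile carbon C5, and at the end the nitrile nitrogen N3, joined to C5 by a triple bond. C6 bears two hydrogens and is bonded to the amide nitrogen and to C5. C5 has two neighbours, C6 and N3, while N3 has C5 alone, and neither atom carries a formal charge. Both sides of the arrow hold the same atoms, so this is an isomerisation of one molecule. C6 is the atom that swaps partners: C6-C5 is lost and C6-N3 is the new bond. New in the product is an isocyanide: N3 stands between C6 and C5 and bears a formal positive charge, and C5 is now terminal, bonded to N3 alone and bearing a formal negative charge.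

Electronic energies in the gas phase, barriers from the minimum at the reactant end of the path; both levels on geometries from B3LYP-D3(BJ)/def2-SVP. The barrier of this step: 58.2 kcal/mol at B3LYP/def2-SVP; 57.8 kcal/mol at B3LYP-D3(BJ)/def2-SVP; the move, -0.4 kcal/mol. Among the 297 steps of its class computed alike the median move is -0.3 kcal/mol; between -1.0 kcal/mol and +0.4 kcal/mol lie eight of ten: this step lies inside that span. A small median move, -0.3 kcal/mol: the allowance is what to mind; for a next step computed alike expect the barrier at B3LYP-D3(BJ)/def2-SVP within 0.7 kcal/mol of its barrier at B3LYP/def2-SVP plus the class's median: in the class itself that held for eight of ten or more of the steps. 0.4 kcal/mol is this step's miss with nothing added, 0.1 kcal/mol its miss with the median added (58.2 kcal/mol gives 57.9 kcal/mol, against 57.8 kcal/mol at B3LYP-D3(BJ)/def2-SVP); the second is within the allowance. This step is itself among the 297 steps counted.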